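`COC(=O)[C:8](C#N)=[N+:6]=[N-:4].CS[C:3]#[CH:5]`

Notes to self, cycloaddition of the diazo ester with the thioalkyne. Bonds to be made: C8-C3 forms and N4-C5 forms. Those are the only two bonds made as drawn, and nothing is broken outright. The whole thing with labels is `COC(=O)[C:8](C#N)=[N+:6]=[N-:4].CS[C:3]#[CH:5]>>COC(=O)[C@@:8]1(C#N)[N:6]=[N:4][CH:5]=[C:3]1SC`.

Reading the structures. The diazo partner is `COC(=O)[C:8](C#N)=[N+:6]=[N-:4]`. C8 carries the methyl ester group and the cyano group, and it is double-bonded to N6, which bears the formal positive charge. N4 is the terminal nitrogen and bears the formal negative charge. The alkyne partner is `CS[C:3]#[CH:5]`. C3 is the alkyne carbon that holds the methylthio group, and C5 is the terminal carbon with the hydrogen. In the product `COC(=O)[C@@:8]1(C#N)[N:6]=[N:4][CH:5]=[C:3]1SC` the ring runs C8, N6, N4, C5, C3 and back to C8. So the substituted carbon of the diazo compound ends up joined to the sulfur-bearing carbon, and the terminal nitrogen ends up on the terminal carbon. C8 becomes a stereocentre with four different neighbours.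

The bonds inside each partner have to adjust as well. C8-N6 drops to a single bond. The triple bond C3-C5 is drawn as a double bond in the product. The formal charges on N6 and N4 are gone in the product.

At the transition state the reacting atoms form a ring of five atoms, with the ester carbonyl group s-cis to the C8-N6 double bond.

Questions I want answered while walking along the path. How long are the two forming bonds near the reactant end, and what does the energy stand at there? Where on the path does the transition state lie? How high is the barrier? Where does each of the two forming bonds reach the midpoint of its change? Is there any stop on the way?

Conventions, so I do not mix things up later: energies are given in electronic energy at B3LYP-D3(BJ)/def2-SVP in the gas phase, unless something else is named, and a barrier is counted from the complex of the two partners. Also, the bond orders are of Wiberg's kind, in the IAO basis and the charges are IAO charges.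

Start at the reactant end of the stretch and look at the two gaps between the partners. 3% into the stretch of the path in which the bonds change, the electronic energy at B3LYP-D3(BJ)/def2-SVP in the gas phase stands at 12.6 kcal/mol above the complex of the two partners; C8-C3 is 2.65 Å long (bond order 0.05), N4-C5 is 2.43 Å long (0.08).

Next thing to locate is the top of the profile. In the calculation, the transition state lies at 35% of the stretch of the path in which the bonds change. On the question of its character, judged by how far the bond changes have come, the transition state is early. The climb along this path comes out as a 20.8 kcal/mol barrier in electronic energy above the complex of the two partners at B3LYP-D3(BJ)/def2-SVP in the gas phase. A single-point energy on the same geometries gives a 24.9 kcal/mol barrier in electronic energy above the complex of the two partners at ωB97M-V/def2-TZVP//B3LYP-D3(BJ)/def2-SVP in the gas phase.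

Now move beyond the top and look again at the same two distances and their bond orders. 52% into the stretch of the path in which the bonds change, the electronic energy at B3LYP-D3(BJ)/def2-SVP in the gas phase stands at 16.2 kcal/mol above the complex of the two partners; C8-C3 is 2.17 Å long (bond order 0.46), N4-C5 is 1.88 Å long (0.62).

For the midpoints of the two forming bonds, each on its own line. N4-C5 reaches half of its change at 49% of the stretch of the path in which the bonds change. C8-C3 reaches half of its change at 54% of that stretch.

Last item, whether anything interrupts the walk from the complex to the ring: computed along the whole stretch, the path has a single stage.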